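What can be read off the drawings before any energy is asked for? The dipole `C=C[C:4]#[N+:8][O-:6]` carries a vinyl group on C4, which is joined to N8, and N8 bears O6 with its formal negative charge. The partner `O=C1C=CC(=O)[C:5](F)=[CH:2]1` is a six-membered ring with two carbonyl groups. C5 bears the fluorine, C2 bears a hydrogen, and each of them sits next to a carbonyl carbon. C4-C2 forms and O6-C5 forms, and the result is `C=C[C:4]1=[N:8][O:6][C@:5]2(F)C(=O)C=CC(=O)[C@H:2]12`, where a new ring is fused to the old one. C2-C5 drops to a single bond, and C4-N8 drops from a triple to a double bond.

How high would one put the climb with nothing but these drawings? The forecaster reasoned that the two carbonyl groups and the fluorine give the ring's double bond a low-lying acceptor orbital, so that the barrier should lie below that of a plain alkene. It thought the vinyl group would steady the dipole at a small cost. The forecaster expected much energy to be released, since two sigma bonds would replace weaker pi bonds.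

A barrier needs a convention, which is this: unless something else is named, an energy here is an electronic energy at ωB97M-V/def2-TZVP on geometries from B3LYP-D3(BJ)/def2-SVP in the gas phase, and a barrier is counted from the separated molecules. For this saddle point the calculation finds a barrier of 9.5 kcal/mol in electronic energy above the separated molecules at ωB97M-V/def2-TZVP//B3LYP-D3(BJ)/def2-SVP in the gas phase. On the height of the climb: the blind forecast of 10.0 kcal/mol for the barrier in electronic energy above the separated molecules at ωB97M-V/def2-TZVP//B3LYP-D3(BJ)/def2-SVP in the gas phase came out 0.5 kcal/mol too high, which counts as a hit. The product side comes out with a -49.2 kcal/mol reaction energy in electronic energy between the separate, relaxed molecules of the two sides at ωB97M-V/def2-TZVP//B3LYP-D3(BJ)/def2-SVP in the gas phase. The blind forecast of -35.0 kcal/mol for the reaction energy in electronic energy between the separate, relaxed molecules of the two sides at ωB97M-V/def2-TZVP//B3LYP-D3(BJ)/def2-SVP in the gas phase came out 14.2 kcal/mol too high.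

From where else can the count start? The two partners form a complex, and from it the same saddle point has a barrier of 17.1 kcal/mol in electronic energy above the complex of the two partners at ωB97M-V/def2-TZVP//B3LYP-D3(BJ)/def2-SVP in the gas phase. At the geometry's own level, counted from the complex of the two partners the barrier in electronic energy at B3LYP-D3(BJ)/def2-SVP in the gas phase is 10.0 kcal/mol higher than counted from the separated molecules. The depth of the complex is no sharp number here: in a double-zeta basis close partners borrow each other's basis functions, and that lowers both the complex and the transition state by a few kcal/mol against the separated molecules.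

What do the same geometries give at other levels? Set side by side, the barrier in electronic energy above the separated molecules in the gas phase, always with the saddle point and the minima on both sides as optimised at B3LYP-D3(BJ)/def2-SVP, comes to 4.9 kcal/mol at B3LYP-D3(BJ)/def2-SVP, 3.7 kcal/mol at B3LYP-D3(BJ)/6-31G(d), 12.7 kcal/mol at ωB97X-D/def2-TZVP and 9.5 kcal/mol at ωB97M-V/def2-TZVP. One change of level is this: going from B3LYP-D3(BJ)/def2-SVP to B3LYP-D3(BJ)/6-31G(d)//B3LYP-D3(BJ)/def2-SVP, in electronic energy in the gas phase, lowers the barrier, counted from the separated molecules, by 1.2 kcal/mol. For the other, going from B3LYP-D3(BJ)/def2-SVP to ωB97X-D/def2-TZVP//B3LYP-D3(BJ)/def2-SVP, in electronic energy in the gas phase, raises the barrier, counted from the separated molecules, by 7.8 kcal/mol.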